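On seeing the two structures the forecaster thought of a ketene adding across an aldehyde. Partner A is `O=[C:5]=[CH:6]Cl`, which bears C5 and C6, and partner B is `COC([CH:9]=[O:3])OC`, which bears O3 and C9. The drawn product is a four-membered ring holding one oxygen. C6-C9 and C5-O3 form in this step, C6-C5 drops to a single bond, and C9-O3 drops to a single bond. The chlorine stays on C6, and the dimethoxymethyl group stays on C9.

How high should the climb be? The forecaster reasoned that the chlorine on C6 would make C5 more electrophilic. It thought that the dimethoxymethyl group on C9 would slightly deactivate O3 as a nucleophile, and it judged that the two effects would roughly offset. The forecaster assumed that zwitterionic character would develop along the path. It expected that character to go unstabilised with no solvent around the molecules, and it expected the barrier of an uncatalysed addition to reflect this.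

What lengths would the two new bonds have at the transition state? The forecaster pictured the in-plane orbital on C5 meeting the oxygen lone pair ahead of any carbon-carbon contact. It expected C5-O3 to be fairly advanced at that point, and it expected C6-C9 to remain long.

Where on the path would that point lie? The forecaster judged that a fairly exothermic ring closure would make the transition state central, neither clearly early nor late.

The calculation now takes up the same questions. For the energies, the level is ωB97M-V/def2-TZVP//B3LYP-D3(BJ)/def2-SVP in the gas phase and the energies are given in electronic energy, unless something else is named; a barrier is counted from the separated molecules. Closing the ring comes with a reaction energy in electronic energy between the separate, relaxed molecules of the two sides at ωB97M-V/def2-TZVP//B3LYP-D3(BJ)/def2-SVP in the gas phase that comes to -40.3 kcal/mol. And the height of the barrier? Keeping the structures of the saddle point and of the minima on both sides as B3LYP-D3(BJ)/def2-SVP gave them, the barrier in electronic energy above the separated molecules in the gas phase is 14.0 kcal/mol at B3LYP-D3(BJ)/def2-SVP, 16.6 kcal/mol at B3LYP-D3(BJ)/def2-TZVP, 18.3 kcal/mol at ωB97X-D/def2-SVP, 20.3 kcal/mol at ωB97X-D/def2-TZVP and 17.9 kcal/mol at ωB97M-V/def2-TZVP. The blind forecast of 21.0 kcal/mol for the barrier in electronic energy above the separated molecules at ωB97M-V/def2-TZVP//B3LYP-D3(BJ)/def2-SVP in the gas phase lies 3.1 kcal/mol over the calculated value.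

Next come the frontier orbitals of the two partners. The gap from the HOMO of partner A to the LUMO of partner B at B3LYP-D3(BJ)/def2-SVP, 5.4 eV, is larger than the gap from the HOMO of partner B to the LUMO of partner A at B3LYP-D3(BJ)/def2-SVP, 4.8 eV.

Now the lengths, taken bond by bond. The path ends with C6-C9 measuring 1.54 Å at the product end of the path, and the saddle point on the way has C6-C9 measuring 2.23 Å at the transition state. The forecast of 2.30 Å for C6-C9 is 0.07 Å longer than the calculated value and counts as a hit. On the oxygen side the product end has C5-O3 measuring 1.37 Å at the product end of the path, and the transition state has C5-O3 measuring 1.91 Å at the transition state. The forecast of 1.80 Å for C5-O3 is 0.11 Å shorter than the calculated value and counts as a hit.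

What remains is the state of the bonds at the saddle point. The charges are IAO charges and the bond orders are of Wiberg's kind, in the IAO basis, at B3LYP-D3(BJ)/def2-SVP. The bond order of C6-C9 at the transition state, 0.30, and that of C5-O3, 0.34, are about the same. The two drawn double bonds show a C6-C5 bond order of 1.36 at the transition state and a C9-O3 bond order of 1.46. Counted toward the ring, C6-C9 has covered 30% of the way to its product bond order, and C5-O3 has covered 32% of the way to its product bond order. For the pair, the two forming bonds have made 31% of their change in bond order on average. On the shape of the profile, the path runs in one stage. The blind forecast that the transition state would be central does not hold: the transition state is early.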